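`C[C@H:7]1[N:5]=[N:8][CH2:4][CH:1]=[C:6]1C1OCCO1`

A methyl group and one hydrogen sit on C7, and a dioxolane ring sits on its neighbour C6, in the reaction `C[C@H:7]1[N:5]=[N:8][CH2:4][CH:1]=[C:6]1C1OCCO1>>C/[CH:7]=[C:6](\C1OCCO1)[CH:1]=[CH2:4].[N:5]#[N:8]`. The step drawn here, read from left to right, is a retro-Diels-Alder loss of dinitrogen from a 3,6-dihydropyridazine to a diene. The reactant `C[C@H:7]1[N:5]=[N:8][CH2:4][CH:1]=[C:6]1C1OCCO1` holds a ring of six atoms: C7, N5, N8, C4, C1 and C6, in that sequence. N5 and N8 are joined by a double bond, as are C1 and C6, and this ring holds no other double bond. C7 is a stereocentre, bonded to N5, to C6, to its methyl group and to its hydrogen. C4 is a methylene carbon between N8 and C1. C1 bears one hydrogen and no substituent. C6 bears no hydrogen; its third neighbour is the acetal carbon of the dioxolane ring, which carries two oxygens and one hydrogen. The dioxolane ring, of two oxygens and three carbons, lies outside the set of changing bonds, as does the methyl group on C7. Two bonds break, C7-N5 and C4-N8, and they free both nitrogens from the six-membered ring. N8-N5 rises to a triple bond, and these two atoms depart as dinitrogen, `N#N`. Among the four remaining ring carbons, C7-C6 rises to a double bond, C1-C4 rises to a double bond, and C6-C1 drops to a single bond. The new molecule `C/[CH:7]=[C:6](\C1OCCO1)[CH:1]=[CH2:4]` is an open-chain diene: C7 bears its methyl group and hydrogen on a double bond to C6, and C4 is a terminal methylene carbon. As drawn, the methyl group and the dioxolane ring stand on the same side of the C7-C6 double bond. Both barriers count from the reactant at its lowest located minimum, at B3LYP-D3(BJ)/def2-SVP in the gas phase, with geometries and harmonic frequencies of that level; in this class one molecule passes through the saddle point. Vibrations keep half a quantum each even at absolute zero: the zero-point energy; its change on the way to the saddle point goes into the barrier. This reaction's barrier: 9.2 kcal/mol in electronic energy, 7.4 kcal/mol with zero-point energy; the correction is -1.8 kcal/mol. 337 reactions of the class are counted: their median correction is -1.8 kcal/mol, and four of five run from -2.0 kcal/mol to -1.6 kcal/mol. A margin of 0.2 kcal/mol around the electronic barrier less 1.8 kcal/mol took in at least four in five of these reactions: keep it for a further reaction. Here: 7.4 kcal/mol with the median correction, 7.4 kcal/mol by the calculation: 0.0 kcal/mol apart, inside the margin.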